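In `N#Cc1cccc([C@@:9]23[CH:1]=[CH:7][C@@H:4]([CH:3]=[CH:10]2)[CH2:8][CH2:5]3)c1>>N#Cc1cccc(-[c:9]2[cH:1][cH:7][cH:4][cH:3][cH:10]2)c1.[CH2:8]=[CH2:5]` the bonds to be broken are C9-C5 and C4-C8, and the bond to be made up to a double bond is C8-C5.

The step drawn here, read from left to right, is a retro-Diels-Alder loss of an alkene from a bicyclooctadiene to an arene.

What is the reactant? Its skeleton has two bridgehead carbons, C9 and C4, joined by three bridges of two carbons each. One bridge is C1-C7, drawn double, with C1 on C9 and C7 on C4. The second is C3-C10, also drawn double, with C10 on C9 and C3 on C4. The third is the saturated bridge C8-C5, with C5 on C9 and C8 on C4.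

What sits at these atoms? C9 carries no hydrogen; its fourth bond goes to a benzene ring, and that ring bears a cyano group in the meta position to C9. C4 bears one hydrogen, as do C1, C7, C3 and C10. C5 and C8 are methylene carbons.

Where do the other changes lie? They lie in the six-membered ring of C9, C1, C7, C4, C3 and C10. C9-C1, C9-C10, C7-C4 and C4-C3, all single in the reactant, gain double-bond character. C1-C7 and C3-C10 give up part of theirs.

What comes out? Two molecules leave the step. One is `N#Cc1cccc(-[c:9]2[cH:1][cH:7][cH:4][cH:3][cH:10]2)c1`, in which that six-membered ring is a new benzene ring, joined through C9 to the cyanophenyl ring, with a hydrogen on C4. The other is ethene, `[CH2:8]=[CH2:5]`, made of C8 and C5 and holding two methylene ends.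

In this class one molecule passes through the saddle point; level, geometries and harmonic frequencies: B3LYP-D3(BJ)/def2-SVP, gas phase; both barriers count from the reactant at its lowest located minimum.

Zero-point energy is what a molecule's vibrations keep at absolute zero; a barrier takes in its change from starting point to saddle point.

This reaction's barrier: 26.7 kcal/mol in electronic energy, 24.2 kcal/mol with zero-point energy; the correction is -2.5 kcal/mol.

113 reactions counted for the class: a median correction of -2.7 kcal/mol, four in five between -3.0 kcal/mol and -2.5 kcal/mol.

Among these reactions a correction of -2.7 kcal/mol brought the electronic barrier to the one with zero-point energy, within a margin of 0.3 kcal/mol, in at least four cases in five.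

What the median correction gives here, 24.0 kcal/mol, misses the computed 24.2 kcal/mol by 0.2 kcal/mol: inside the margin. With the geometries unchanged, a better level, ωB97M-V/def2-TZVP, gives this step an electronic barrier of 34.1 kcal/mol.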